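In `C(c1cnc(C(=O)N(c2cc3CCCC[C@H]4c3c(CCCC4)[c:2]2)C[CH:7]=[CH2:1])cc1)(O)=O>>C1Cc2c3[C@@H](CC1)CCCCc3cc1[c:2]2[C@H:7]([CH2:1])CN1C(=O)c1ncc(cc1)C(=O)O` the bond to make is C7-C2, and no bond is drawn as breaking. C2 is the ring carbon that lacks a hydrogen and carries the unpaired electron, and C7 is the inner carbon of the allyl group. C1-C7 falls to a single bond, and C1 becomes a methylene end carrying the unpaired electron. In kind, the step is a closure of a five-membered ring by an aryl radical on an allyl group. Now the neighbours. C2 sits next to the ring carbon that bears the amide nitrogen. That same nitrogen carries the allyl group through its methylene carbon, and the new ring contains this nitrogen. The amide carbonyl on the nitrogen is attached to a pyridine ring with a carboxylic acid group. How close do C2 and C7 come at the saddle point, and how much has C1-C7 stretched there? How high is the climb, and where does the step finish? The computation finds a C7-C2 distance of 2.31 Å in the transition structure and C1-C7 at 1.35 Å at the saddle point. For comparison, the alkene carbons show C1-C7 of length 1.32 Å in the path's first minimum and C1-C7 at 1.48 Å at the end of the path. The new ring bond shows C7-C2 at 1.53 Å at the end of the path. For the energies, numbers mean gas-phase free energy (low modes after Grimme, at 298 K and 1 atm), measured from the minimum on the reactant side. Coordinates and energies were produced by a neural network potential named OrbMol v2. The closure comes with a barrier that comes to 3.6 kcal/mol. The step then has a reaction energy of -31.6 kcal/mol from the first minimum to the last. The barrier comes from a single initial conformer. The potential was fitted to ωB97M-V in def2-TZVPD.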